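`O=[c:8]1[o:2][c:5](-c2ccccc2)[n:1][n:3]1-c1ccc(Cl)cc1`

A phenyl group sits on C5 and a chlorophenyl group sits on N3 in `O=[c:8]1[o:2][c:5](-c2ccccc2)[n:1][n:3]1-c1ccc(Cl)cc1`, while C8 is the carbonyl carbon lying between O2 and N3. The ring holds five atoms, and N1 and N3 are bonded to each other. The whole step is `O=[c:8]1[o:2][c:5](-c2ccccc2)[n:1][n:3]1-c1ccc(Cl)cc1>>O=[C:8]=[O:2].Clc1ccc([N-:3][N+:1]#[C:5]c2ccccc2)cc1`. The step drawn here, read from left to right, is a loss of carbon dioxide from a 1,3,4-oxadiazol-2(3H)-one to a nitrile imine. Two bonds break, C5-O2 and N3-C8. Carbon dioxide leaves with C8 and O2, and the right-hand side shows C5-N1 as a triple bond and C8-O2 as a double bond. The remaining fragment is drawn with a negative charge on N3 and a positive charge on N1.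

The forecaster reasoned that N3-C8 would be stiff because the lone pair on N3 should be shared with the carbonyl. It judged C5-O2 to be the weaker bond, and it argued that the growing triple bond between N1 and C5 would pay for its stretching. From the structures one would therefore expect C5-O2 to lengthen first, with N3-C8 lagging and snapping as the carbon dioxide straightens. The forecaster expected a single transition state with no intermediate on the way. It reasoned that the fragmentation would be strongly uphill, so the transition state should look like the products. It pictured the carbon dioxide as nearly linear and the dipole as nearly formed. The chlorophenyl group on N3 should spread the developing negative charge, and the phenyl group on C5 should support the positive end. The forecaster thought that these two groups would ease the barrier, but it argued that this loss of carbon dioxide should still call for vigorous heating.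

Energies come in now, and unless something else is named, an energy here is an electronic energy at B3LYP-D3(BJ)/def2-SVP in the gas phase, and a barrier is counted from the minimum at the reactant end of the path. The charges are IAO charges and the bond orders are of Wiberg's kind, in the IAO basis. The bonds to read are C5-O2 and N3-C8. 3% into the stretch of the path in which the bonds change, the electronic energy at B3LYP-D3(BJ)/def2-SVP in the gas phase stands at 13.8 kcal/mol above the minimum at the reactant end of the path; C5-O2 is 1.51 Å long (bond order 0.94), N3-C8 is 1.41 Å long (1.07).

Do C5-O2 and N3-C8 change together or one after the other? C5-O2 reaches half of its change at 30% of the stretch of the path in which the bonds change, and N3-C8 reaches half of its change at 52% of that stretch. As for the sequence, the blind forecast that C5-O2 would change before N3-C8 along the path holds: along the path N3-C8 lags behind C5-O2.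

Look again at C5-O2 and N3-C8: 51% into the stretch of the path in which the bonds change, the electronic energy at B3LYP-D3(BJ)/def2-SVP in the gas phase stands at 53.2 kcal/mol above the minimum at the reactant end of the path; C5-O2 is 2.25 Å long (bond order 0.20), N3-C8 is 1.72 Å long (0.58). At 51% of that stretch the path is not yet at its end: the energy there lies 16.7 kcal/mol above the minimum at the product end of the path. The step has a 36.5 kcal/mol reaction energy in electronic energy between the minima at the two ends of the path at B3LYP-D3(BJ)/def2-SVP in the gas phase.

Where does the transition state lie? The transition state lies at 55% of the stretch of the path in which the bonds change. At the transition state, C5-O2 is further along than N3-C8. On its position, the blind forecast that the transition state would be late holds: judged by how far the bond changes have come, the transition state is late. The forecast that the path would run in one stage holds: the path has a single stage.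

How high is the barrier? The calculation finds a barrier in electronic energy above the minimum at the reactant end of the path at B3LYP-D3(BJ)/def2-SVP in the gas phase that comes to 53.4 kcal/mol. Beside it stands a barrier in electronic energy above the minimum at the reactant end of the path at ωB97M-V/def2-TZVP//B3LYP-D3(BJ)/def2-SVP in the gas phase that comes to 60.1 kcal/mol. The blind forecast of 37.0 kcal/mol for the barrier in electronic energy above the minimum at the reactant end of the path at B3LYP-D3(BJ)/def2-SVP in the gas phase lies 16.4 kcal/mol under the calculated value.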